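Right, let's take this one together and read the drawing with care. Here is the reaction as drawn: `O=[C:5]=[C:6](F)F.CC[C:4]#[C:7]F>>CC[C:4]1=[C:7](F)[C:5](=O)[C:6]1(F)F`. On the left you have two small molecules. In the ketene, C5 carries the oxygen and C6 carries two fluorines. In the alkyne, C4 carries an ethyl group and C7 carries a single fluorine. So each of the four reacting carbons has its own neighbours, and you can tell them apart at a glance.

The step drawn here, read from left to right, is a [2+2] cycloaddition of a ketene with an alkyne to a cyclobutenone.

Now read the right-hand side. The product holds a four-membered ring. Going round it, you meet C4, C7, C5 and C6, and C6 closes back on C4. Note the pairing: the carbon with the ethyl group is joined to the carbon with two fluorines, and the carbon with one fluorine is joined to the carbon that holds the oxygen. Two bonds form, C6-C4 and C5-C7. C6-C5 drops to a single bond. C7-C4 is drawn triple on the left and double in the ring. The carbon-oxygen double bond stands on both sides of the arrow, and so do all three carbon-fluorine bonds. You can keep your attention on the four ring carbons.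

Two conventions for what comes next. Bond orders are Wiberg bond orders in the IAO basis. Unless something else is named, barriers are counted from the complex of the two partners and given in electronic energy, in the gas phase, at B3LYP-D3(BJ)/def2-SVP.

Where does the transition state lie? The transition state comes at 11% of the stretch of the path in which the bonds change. How high is it? The climb comes out in the calculation as a 6.7 kcal/mol barrier at B3LYP-D3(BJ)/def2-SVP in the gas phase, in electronic energy, above the complex of the two partners. Beside that stands a 9.4 kcal/mol barrier at ωB97M-V/def2-TZVP//B3LYP-D3(BJ)/def2-SVP in the gas phase, in electronic energy, above the complex of the two partners.

How far have the bonds come by then? Judged by how far the bond changes have come at the transition state, 17% on average (under 40% early, over 60% late), the transition state is early; the per cent of the stretch says where it lies on the way, which is another measure. And do the two new bonds change together, or one after the other? Along the path C6-C4 lags behind C5-C7. Where does each of them reach the halfway mark? C5-C7 has made half of its change by 17% of the stretch of the path in which the bonds change, and C6-C4 has made half of its change by 68% of that stretch. The path runs in two stages through a single transition state, with no minimum between them.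

Now put your eye on C6-C4, the bond that closes the ring, and on C5-C7 beside it. At 49% of the stretch of the path in which the bonds change, the electronic energy at B3LYP-D3(BJ)/def2-SVP in the gas phase is 7.6 kcal/mol below the complex of the two partners, with C6-C4 at 2.57 Å (bond order 0.32), C5-C7 at 1.52 Å (0.86).

Stay with C6, the carbon that carries the two fluorines, and with C4, its partner in the new bond. At 100% of that stretch the energy is -50.6 kcal/mol, with C6-C4 at 1.67 Å (bond order 0.87), C5-C7 at 1.47 Å (0.99).

The point at 100% of that stretch is not the path's end: its energy stands 32.4 kcal/mol above the minimum at the product end of the path. For the step as drawn, the calculation finds a -83.0 kcal/mol reaction energy at B3LYP-D3(BJ)/def2-SVP in the gas phase, in electronic energy, between the minima at the two ends of the path.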